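Here is the step, and you start with the groups that sit on and next to its reacting atoms: `C[S@:9](=[O:8])[CH:3]1CC(C#N)(C#N)[CH2:4]1>>C[S:9][OH:8].N#CC1(C#N)C[CH:3]=[CH:4]1`. As drawn, from left to right, this step is a sulfoxide syn elimination. What do you find on C3? A sulfoxide group: C3 is bonded to S9, and S9 carries O8 and a methyl group. And next door? C4, bonded to C3, carries H4 and one further hydrogen, and its other neighbour is a carbon with two cyano groups. The reactant is a cyclobutane, a ring of four carbons in which a methylene group links that dicyano carbon to C3. Which bonds change? H4-C4 breaks and H4-O8 forms, C3-S9 breaks too, S9-O8 drops to a single bond, and C4-C3 rises to a double bond. What comes out? Two molecules: methanesulfenic acid, with S9 bonded to O8 and O8 to the former H4, and a cyclobutene with its double bond between C3 and C4 and the dicyano carbon beside C4. The structures are the gas-phase ones throughout, and a solvent model is laid on them in single-point calculations; a barrier is counted from the reactant at its lowest located minimum; the barriers told here are electronic energies, all at B3LYP-D3(BJ)/def2-SVP. For this step a barrier of 28.2 kcal/mol in a conductor-like polarizable continuum model of acetonitrile stands beside one of 27.8 kcal/mol in the SMD (solvation model based on density) continuum model of acetonitrile: the change of model shifts the barrier by -0.4 kcal/mol. In the class as counted, 117 steps, the median of the shifts is -0.7 kcal/mol, and -1.0 kcal/mol to -0.4 kcal/mol is the span of eight in ten; this step, itself not counted, lies at the upper edge of that span. When a further step of the class is taken up, the estimate of the barrier in the SMD model of acetonitrile is the value in the conductor-like model of acetonitrile less 0.7 kcal/mol; that estimate has a margin of 0.3 kcal/mol, the farthest that the span runs from its median; such a margin leaves each model's own error aside. Taking this step as the case, 28.2 kcal/mol less 0.7 kcal/mol is 27.5 kcal/mol; computed in the SMD model of acetonitrile, the barrier is 27.8 kcal/mol, a distance of 0.3 kcal/mol, inside the margin; with nothing taken off the gap would be 0.4 kcal/mol. A basis as small as def2-SVP describes oxidised sulfur poorly. On the same geometries the more reliable ωB97M-V/def2-TZVP puts this step's gas-phase barrier 11.6 kcal/mol higher than B3LYP-D3(BJ)/def2-SVP does.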